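Which bonds have to be made and broken in `C/[N:1]=[N+:5](\C)[N-:3]C1CC1.C1C[CH:8]=[CH:7]O1>>C[N:1]1[N:5](C)[N:3](C2CC2)[C@@H:7]2OCC[C@H:8]12`, and what barrier does the calculation give for that step?

The step drawn here, read from left to right, is a 1,3-dipolar cycloaddition of an azimine to an alkene. Two bonds have to be made: N1-C8 forms and N3-C7 forms. Of the drawn double bonds, N1-N5 drops to a single bond and C8-C7 drops to a single bond.

Now the molecules that carry those atoms. One is an open chain of three nitrogen atoms, with N5 in the middle. N1 stands at one end, carries a methyl group and is joined to N5 by the double bond. N5 carries the second methyl group and the formal positive charge. N3 stands at the other end, joined to N5 by a single bond as drawn; it carries the formal negative charge and a cyclopropyl group, a three-membered ring of carbon atoms.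

The other molecule is a five-membered ring of four carbons and one oxygen, and its one double bond joins C8 and C7. Each of these two atoms carries one hydrogen. C7 is bonded to the ring oxygen, and C8 is bonded to one of the two ring methylene groups, which lead back to that oxygen.

The product has a new five-membered ring of N1, N5, N3, C7 and C8, fused to the oxygen ring through C8-C7. The formal charges are gone: C8 now bears N1, and C7 bears N3 as well as the ring oxygen.

The geometries come from B3LYP-D3(BJ)/def2-SVP; the barriers, electronic energies in the gas phase, count from the separated molecules. The path computed for this step runs through the endo saddle point. +5.7 kcal/mol: by so much this step's barrier moves from B3LYP-D3(BJ)/def2-SVP, 14.3 kcal/mol, to ωB97M-V/def2-TZVP, 20.0 kcal/mol. In its class, 162 steps computed alike, the same change comes to +7.6 kcal/mol in the median and to between +5.4 kcal/mol and +9.4 kcal/mol in eight of ten: this step lies inside that span. For a next step of this class computed alike: add the class's median to the barrier at B3LYP-D3(BJ)/def2-SVP and allow for 2.2 kcal/mol: in eight of ten or more of these steps the sum lay that near the barrier at ωB97M-V/def2-TZVP. This step's own sum, 21.9 kcal/mol, misses its barrier at ωB97M-V/def2-TZVP by 1.9 kcal/mol: within the allowance; without the median added the miss is 5.7 kcal/mol; this step is one of the 162 steps counted.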